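`C[C:4](=O)[C@@:9]1(C)[CH2:6][C@@H:5]1C`

C5-C4, C9-C4, C5-C6 and C9-C6 are the bonds to be made, broken or changed in this step, `C[C:4](=O)[C@@:9]1(C)[CH2:6][C@@H:5]1C>>C[C:4](=O)[C@@H:5](C)[C:9](C)=[CH2:6]`. By its class are meant the steps of two public data sets, computed anew, that share its pattern of bonds formed, broken and changed in order between the same elements.

What is the reactant? It is a cyclopropane that carries an acetyl group, a methyl ketone joined to the ring through its carbonyl carbon, C4. The three ring atoms are C9, C6 and C5. C9 is a quaternary carbon: besides its two ring bonds it bears a methyl group and the acetyl group. C6 is the ring's methylene. C5 bears one hydrogen and one methyl group. C9 and C5 are both drawn as stereocentres.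

Which bonds are lost? C9-C4 breaks, and the acetyl group parts from the quaternary ring carbon. C5-C6 breaks as well. The three-membered ring opens at that point, while C5 and C9 stay bonded to each other, and C9 and C6 stay bonded too.

Which bonds are gained? C5-C4 forms. The acetyl group now stands on the neighbouring carbon, and it stays whole: its oxygen and its methyl group are the same on both sides of the arrow. C9-C6 rises to a double bond. All four of these bonds join carbon to carbon, and each hydrogen stays on the carbon that bears it in the reactant.

What is the product, then? It is an isomer of the reactant, an open-chain ketone with a terminal alkene. C5 is now a stereocentre bearing the acetyl group, and C9 is an alkene carbon that keeps its methyl group, with C6 as the methylene end.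

Both barriers are electronic energies in the gas phase, counted from the minimum at the reactant end of the path, on geometries from B3LYP-D3(BJ)/def2-SVP. This step's barrier is 81.3 kcal/mol at M06-2X/def2-TZVP and 80.8 kcal/mol at ωB97M-V/def2-TZVP: it moves by -0.5 kcal/mol. Eight of ten of the 413 steps of its class computed alike show a move between -0.9 kcal/mol and +1.7 kcal/mol, with a median of +0.6 kcal/mol: this step lies inside that span. In eight of ten or more of these steps the class's median, added to the barrier at M06-2X/def2-TZVP, gave the barrier at ωB97M-V/def2-TZVP to within 1.5 kcal/mol: on a next step of the class computed alike allow for that much. This step's own sum, 81.9 kcal/mol, misses its barrier at ωB97M-V/def2-TZVP by 1.1 kcal/mol: within the allowance; with nothing added the two barriers lie 0.5 kcal/mol apart; this step is one of the 413 steps counted.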